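Let's begin with what the forecaster could see: the structures and the bonds that change. It saw no barrier, no length and no charge from the calculation. You start from the same place, with this reaction: `Br[C:6]([CH:9]=[CH2:8])=[CH2:3].CO[C:5]1=[CH:2]CCC1=O>>CO[C@:5]12C(=O)CC[C@H:2]1[CH2:8][CH:9]=[C:6](Br)[CH2:3]2`.

As drawn, from left to right, this step is a Diels-Alder reaction.

Partner A is `[CH2:8]=[CH:9][C:6](=[CH2:3])Br`, which bears C3, C6, C8 and C9, and partner B is `CO[C:5]1=[CH:2]CCC1=O`, which bears C2 and C5.

Read the drawing with me. Partner B is a five-membered ring. In that ring C5 carries the methoxy group and is bonded to the carbonyl carbon, and C2 is the other carbon of the ring double bond. Partner A carries bromine on C6, and its two ends are the methylene carbons C3 and C8. Two bonds form, C8-C2 and C3-C5, and a ring of six atoms closes onto the five-membered ring. C9-C6 rises to a double bond, and C8-C9, C6-C3 and C2-C5 each drop to a single bond.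

What can you reason from that alone? The forecaster reasoned that the carbonyl group would pull electron density out of the ring double bond and leave C2 the electrophilic end. It thought C2 would be open to approach and C8 a plain terminal methylene, so C8-C2 should be the more advanced bond. The forecaster expected C3-C5 to trail because the methoxy-bearing C5 should be a poorer acceptor for the diene terminus. For the barrier, the forecaster reasoned that the methoxy group should dampen the reactivity of partner B. It also thought the quaternary centre at C5 would add to the cost of the second bond. It concluded that the transition state would be central with both new bonds still long.

Now for the calculation. How high is the climb? One convention comes before any energy: what follows is electronic energy at ωB97M-V/def2-TZVP on geometries from B3LYP-D3(BJ)/def2-SVP in the gas phase, with each barrier counted from the separated molecules, wherever nothing else is named.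

On the geometries optimised at B3LYP-D3(BJ)/def2-SVP, the saddle point's and those of the minima on both sides, the barrier in electronic energy above the separated molecules in the gas phase comes to 11.5 kcal/mol at B3LYP-D3(BJ)/def2-SVP, 10.1 kcal/mol at PBE0-D3(BJ)/def2-SVP, 14.4 kcal/mol at PBE0-D3(BJ)/def2-TZVP, 15.8 kcal/mol at ωB97X-D/def2-SVP and 20.4 kcal/mol at ωB97M-V/def2-TZVP.

The blind forecast of 22.0 kcal/mol for the barrier in electronic energy above the separated molecules at ωB97M-V/def2-TZVP//B3LYP-D3(BJ)/def2-SVP in the gas phase lies 1.6 kcal/mol over the calculated value and counts as a hit.

Once the step is complete, the calculation arrives at a reaction energy of -40.7 kcal/mol in electronic energy between the separate, relaxed molecules of the two sides at ωB97M-V/def2-TZVP//B3LYP-D3(BJ)/def2-SVP in the gas phase.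

Next, the saddle point itself. Its optimised structure has C8-C2 measuring 1.99 Å at the transition state.

The forecast of 2.15 Å for C8-C2 is 0.16 Å longer than the calculated value.

The other new bond appears in the same structure, with C3-C5 measuring 2.73 Å.

The forecast of 2.50 Å for C3-C5 is 0.23 Å shorter than the calculated value.

Your yardstick for both is C8-C2 measuring 1.54 Å at the product end of the path, alongside C3-C5 measuring 1.53 Å.

Which pairing of frontier orbitals lies closer? Here the gap from the HOMO of partner A to the LUMO of partner B at B3LYP-D3(BJ)/def2-SVP, 5.4 eV, is larger than the gap from the HOMO of partner B to the LUMO of partner A at B3LYP-D3(BJ)/def2-SVP, 5.0 eV.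

Now turn to the electrons, and note that the charges are IAO charges and the bond orders are of Wiberg's kind, in the IAO basis, at B3LYP-D3(BJ)/def2-SVP. Which way does charge flow between the partners? In the calculation, partner B has given up 0.05 e of charge at the transition state, and partner A has taken up 0.05 e of charge at the transition state.

How far have the new bonds come? The answer starts from the bond orders: the bond order of C8-C2 at the transition state, 0.51, is larger than that of C3-C5, 0.16. Put as progress, C8-C2 has covered 51% of the way to its product bond order at the transition state, and C3-C5 has covered 16% of the way to its product bond order. On average the two forming bonds stand at 34% of their change in bond order. The same structure comes with a synchronicity of 0.48 at the transition state.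

So where on the path does the saddle point stand? The blind forecast that the transition state would be central does not hold: the transition state is early.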